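`FC(F)(F)[C:6]1=[C:1](C(F)(F)F)[C@@:9]2(c3ccoc3)O[C@@H:4]1[CH:3]=[CH:5]2`

Two trifluoromethyl groups sit side by side in this molecule, one on C1 and one on C6, and those two carbons share a double bond. C1 is bonded to the bridgehead carbon C9, which also carries a furan ring and the bridging oxygen. C6 is bonded to the other bridgehead carbon, C4, which has a hydrogen and the same oxygen. The remaining two ring carbons, C3 and C5, share a second double bond, with C3 attached to C4 and C5 attached to C9. The six carbons form one ring, and the oxygen bridges it. The step as drawn is `FC(F)(F)[C:6]1=[C:1](C(F)(F)F)[C@@:9]2(c3ccoc3)O[C@@H:4]1[CH:3]=[CH:5]2>>FC(F)(F)[C:6]#[C:1]C(F)(F)F.c1cc(-[c:9]2o[cH:4][cH:3][cH:5]2)co1`.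

As drawn, from left to right, this step is a retro-Diels-Alder loss of an alkyne from a 7-oxanorbornadiene to a furan.

Two bonds break, C9-C1 and C4-C6. On the right-hand side, C6-C1 is drawn as a triple bond in the alkyne, with both trifluoromethyl groups still in place. C9, C5, C3, C4 and the oxygen make up a new furan ring. C9-C5 rises to a double bond, C3-C4 rises to a double bond, and C5-C3 drops to a single bond. The old furan ring stays on C9, so the product holds two furan rings joined by a single bond.

A synthetic chemist reading this wants a few plain answers from the calculation. How high is the saddle point on the way to these two products? How far does that height differ from level to level? And how far apart in energy do the two sides lie?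

The saddle point and the minima on both sides were optimised at B3LYP-D3(BJ)/def2-SVP, and every other level here is a single point on those geometries. The level is B3LYP-D3(BJ)/def2-SVP in the gas phase and the energies are given in electronic energy, unless something else is named; a barrier is counted from the reactant at its lowest located minimum. Take the shifts one level at a time. For the level on the same basis set, in electronic energy in the gas phase, the change from B3LYP-D3(BJ)/def2-SVP to B3LYP/def2-SVP//B3LYP-D3(BJ)/def2-SVP moves the barrier, counted from the reactant at its lowest located minimum, by 0.5 kcal/mol, which counts as about the same. Next, in electronic energy in the gas phase, the change from B3LYP-D3(BJ)/def2-SVP to M06-2X/6-311+G(d,p)//B3LYP-D3(BJ)/def2-SVP raises the barrier, counted from the reactant at its lowest located minimum, by 3.7 kcal/mol. Then, in electronic energy in the gas phase, the change from B3LYP-D3(BJ)/def2-SVP to M06-2X/6-31G(d)//B3LYP-D3(BJ)/def2-SVP raises the barrier, counted from the reactant at its lowest located minimum, by 6.1 kcal/mol. Finally, in electronic energy in the gas phase, the change from B3LYP-D3(BJ)/def2-SVP to ωB97M-V/def2-TZVP//B3LYP-D3(BJ)/def2-SVP raises the barrier, counted from the reactant at its lowest located minimum, by 7.3 kcal/mol.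

Turning to the barriers themselves, with the saddle point and the minima on both sides kept as optimised at B3LYP-D3(BJ)/def2-SVP, the barrier in electronic energy above the reactant at its lowest located minimum in the gas phase comes to 28.4 kcal/mol at B3LYP-D3(BJ)/def2-SVP, 27.9 kcal/mol at B3LYP/def2-SVP, 32.1 kcal/mol at M06-2X/6-311+G(d,p), 34.5 kcal/mol at M06-2X/6-31G(d) and 35.7 kcal/mol at ωB97M-V/def2-TZVP.

Now the reaction energies. The step comes with a 20.2 kcal/mol reaction energy in electronic energy between the separate, relaxed molecules of the two sides at B3LYP-D3(BJ)/def2-SVP in the gas phase. Beside it stands a 9.7 kcal/mol reaction energy in electronic energy between the separate, relaxed molecules of the two sides at B3LYP/def2-SVP//B3LYP-D3(BJ)/def2-SVP in the gas phase. Then come a 22.6 kcal/mol reaction energy in electronic energy between the separate, relaxed molecules of the two sides at M06-2X/6-311+G(d,p)//B3LYP-D3(BJ)/def2-SVP in the gas phase and a 24.5 kcal/mol reaction energy in electronic energy between the separate, relaxed molecules of the two sides at M06-2X/6-31G(d)//B3LYP-D3(BJ)/def2-SVP in the gas phase. The set closes with a 23.8 kcal/mol reaction energy in electronic energy between the separate, relaxed molecules of the two sides at ωB97M-V/def2-TZVP//B3LYP-D3(BJ)/def2-SVP in the gas phase.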